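The ethyl member: `CC[N:7]=[N+:6]=[N-:9].FC(F)(F)OC[C:3]#[CH:5]>>CC[n:7]1[n:6][n:9][c:3](COC(F)(F)F)[cH:5]1`

The isopropyl member: `CC(C)[N:7]=[N+:6]=[N-:9].FC(F)(F)OC[C:3]#[CH:5]>>CC(C)[n:7]1[n:6][n:9][c:3](COC(F)(F)F)[cH:5]1`

Taken from left to right as drawn, the one reaction is a 1,3-dipolar cycloaddition of an azide to an alkyne and so is the other.

One change between the two: the group on N7, ethyl in the ethyl member, isopropyl in the isopropyl member. Left-hand side, both members: two molecules. One is the azide, chain N7, N6, N9, with the formal plus charge on N6 and the formal minus charge on N9. The other is the terminal alkyne, with a triple bond between C3 and C5; C5 bears the hydrogen, and C3 bears a methylene carrying the trifluoromethoxy group. Right-hand side: one molecule, with a five-membered ring of N7, N6, N9, C3 and C5. New on the right: two bonds, N7-C5 and N9-C3, one at each end of the azide chain. Gone from the left: the two formal charges and the alkyne's triple bond, its two carbons now ring neighbours. Note to self: no bond is cut outright, every pair of atoms bonded on the left is still bonded on the right. Where the changed group sits: directly on N7, an atom whose bonds change. On the left N7 is an end of the azide chain; on the right it is the ring nitrogen holding the new bond to C5.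

For both members the reaction energy is taken between the separate, relaxed molecules of the two sides, right-hand side less left-hand side; the structures of reactants and products were optimised once, at B3LYP-D3(BJ)/def2-SVP, and both levels use them; the four reaction energies are electronic energies, computed for the gas phase; which member has the lower, that is the more negative, reaction energy is said only for differences above 1.0 kcal/mol.

Taken at B3LYP/def2-SVP, the reaction energy is -73.5 kcal/mol in the ethyl member's case and -72.3 kcal/mol in the isopropyl member's: the ethyl member is lower in reaction energy by 1.2 kcal/mol.

The ethyl member has a reaction energy of -78.8 kcal/mol at B3LYP-D3(BJ)/def2-SVP, the isopropyl member one of -78.1 kcal/mol; with a difference of 0.7 kcal/mol no lower member is named.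

The difference, the isopropyl member's reaction energy less the ethyl member's, is what a formal exchange would cost or give: the isopropyl member's reaction forwards together with the ethyl member's backwards.

The step from B3LYP/def2-SVP to B3LYP-D3(BJ)/def2-SVP changes the reaction energy of the ethyl member by -5.3 kcal/mol and that of the isopropyl member by -5.8 kcal/mol; the difference reads +1.2 kcal/mol at B3LYP/def2-SVP and +0.7 kcal/mol at B3LYP-D3(BJ)/def2-SVP and so changes by 0.5 kcal/mol.

For 420 pairs from 327 reactions of the class, the median sizes are 6.4 kcal/mol for the shift of a reaction energy and 0.5 kcal/mol for the change of a difference; in eight pairs out of ten the change stays at 1.0 kcal/mol or less; ranking is possible at B3LYP/def2-SVP for 267 pairs: at B3LYP-D3(BJ)/def2-SVP the ranking comes out the same in 229, opposite in 3, too close to call in 35; that count includes this pair.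

On a further pair from this class, estimate the difference at B3LYP-D3(BJ)/def2-SVP by the one at B3LYP/def2-SVP; eight times out of ten the two lie within 1.0 kcal/mol; of the 267 ranked pairs the ranking survives in 229; the 0.5 kcal/mol of a difference compares with 6.4 kcal/mol for a reaction energy on its own: at least double; the counts compare one setting with the other and give no verdict on either level.

This pair's own difference changes by 0.5 kcal/mol between the two settings, within the rule's 1.0 kcal/mol; and a ranking is possible at B3LYP/def2-SVP (the ethyl member lower) but not at B3LYP-D3(BJ)/def2-SVP.

How often such an estimate holds was counted on some computed cases of the class; for further cases it may hold less often.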